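Read the groups off the drawing: `CC[C:3]1=[C:8](OC)[CH2:6][O:7][C:4](=O)[CH2:1]1>>CC[C:3]([C:8](OC)=[CH2:6])=[CH2:1].O=[C:4]=[O:7]`. As drawn, from left to right, this step is a retro-hetero-Diels-Alder loss of carbon dioxide from a 3,6-dihydro-2-pyranone to a diene.

What sits at the reacting atoms? C3 carries an ethyl group and C8 a methoxy group, and these two carbons share the ring's double bond. C1 and C6 are methylene carbons with two hydrogens each. C1 stands between C3 and C4, and C6 stands between C8 and O7. C4 is the carbonyl carbon of the ester group, and O7 is the ester oxygen that lies in the ring. The reactant is one six-membered ring.

What stands on the product side? You find two separate molecules. One is an open-chain diene, a chain of four carbons running C1, C3, C8, C6, with methylene ends at C1 and C6. The other is carbon dioxide, built from C4, O7 and the carbonyl oxygen.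

Which bonds are gone? Two bonds break: C1-C4 and C6-O7. Which bonds are new? Between atoms that were apart, none forms. C1-C3 rises to a double bond, and so does C8-C6. C3-C8 drops to a single bond. O7-C4 rises to a double bond.

By reaction energy is meant the difference between the separate, relaxed molecules of the two sides; the two levels differ in how the energy is computed, not in the structures: the geometries are those of B3LYP-D3(BJ)/def2-SVP; the energies are electronic, in the gas phase. For this step the calculation gives a reaction energy of -1.3 kcal/mol at B3LYP-D3(BJ)/def2-SVP and of -7.2 kcal/mol at B3LYP-D3(BJ)/def2-TZVP: a shift of -5.9 kcal/mol. For this class (492 counted steps), the shift has a median of -6.4 kcal/mol, eight of ten from -7.1 kcal/mol to -5.9 kcal/mol; among those counted, this step lies at the upper end of that span. As to a further step of the class, take 6.4 kcal/mol off the value at B3LYP-D3(BJ)/def2-SVP, and the result estimates that step's reaction energy at B3LYP-D3(BJ)/def2-TZVP; 0.7 kcal/mol is the margin (how far that span reaches from its median); what the margin covers is the shift's spread among the counted steps, not the error of either level. This step by the rule: -1.3 kcal/mol less 6.4 kcal/mol comes to -7.7 kcal/mol; at B3LYP-D3(BJ)/def2-TZVP the calculation gives -7.2 kcal/mol, a gap of 0.5 kcal/mol, inside the margin.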